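`[CH2:9]=[CH:3][CH:2]=[CH2:6].C1CC1[C:4](C1CC1)=[S:8]`

Two cyclopropyl groups sit on the thiocarbonyl carbon C4 of `[S:8]=[C:4](C1CC1)C1CC1`, and C4 carries a double bond to the sulfur atom S8. The partner is the diene `[CH2:9]=[CH:3][CH:2]=[CH2:6]`: its end carbons C9 and C6 are bare methylene ends with two hydrogens each, and its inner carbons C3 and C2 carry one hydrogen each. The step as drawn is `[CH2:9]=[CH:3][CH:2]=[CH2:6].C1CC1[C:4](C1CC1)=[S:8]>>C1CC1[C:4]1(C2CC2)[CH2:9][CH:3]=[CH:2][CH2:6][S:8]1`. As drawn, from left to right, this step is a hetero-Diels-Alder reaction of a diene with a thiocarbonyl compound. The product `[CH:2]1=[CH:3][CH2:9][C:4](C2CC2)(C2CC2)[S:8][CH2:6]1` contains a six-membered ring of five carbons and one sulfur atom. Two bonds are new on the product side. C9-C4 joins one methylene end of the diene to the thiocarbonyl carbon, and C6-S8 joins the other methylene end to sulfur. C4 has four neighbours in the product: S8, C9 and the two cyclopropyl groups. S8 is bonded to two carbons, C4 and C6. The three double bonds of the reactants are gone as drawn: C9-C3, C2-C6 and C4-S8 each drops to a single bond. C3-C2 rises to a double bond, and it is the one double bond of the new ring. Reaction energies are differences between the separate, relaxed molecules of the two sides; the geometries come from B3LYP-D3(BJ)/def2-SVP and stay the same at both levels; the energies are electronic, in the gas phase. This step's reaction energy is -27.6 kcal/mol at B3LYP-D3(BJ)/def2-SVP and -22.0 kcal/mol at B3LYP-D3(BJ)/def2-TZVP: the reaction energy shifts by +5.6 kcal/mol. Over 160 counted steps of this class, shifts run from +4.4 kcal/mol to +6.3 kcal/mol in eight cases of ten, with a median of +5.4 kcal/mol; among those counted, this step lies inside that span. Given a further step of the class, its reaction energy at B3LYP-D3(BJ)/def2-SVP plus 5.4 kcal/mol stands for the one at B3LYP-D3(BJ)/def2-TZVP, usually to within 1.0 kcal/mol, that span's farthest reach from its median; what the margin covers is the shift's spread among the counted steps, not the error of either level. On this step: -27.6 kcal/mol plus 5.4 kcal/mol gives -22.2 kcal/mol, against -22.0 kcal/mol at B3LYP-D3(BJ)/def2-TZVP; the difference, 0.2 kcal/mol, is inside the margin; if the 5.4 kcal/mol is left out, the gap comes to 5.6 kcal/mol.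

How often such an estimate holds was counted on some computed cases of the class; for further cases it may hold less often.

With the geometries unchanged, a better level, ωB97M-V/def2-TZVP, gives this step a reaction energy of -31.4 kcal/mol.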